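`C[C:9](=[CH2:4])[C:6](c1ccoc1)=[N+:2]=[N-:8]`

C6 carries the furan ring and the diazo group, and the carbon next to it, C9, carries a methyl group and the terminal methylene C4: `C[C:9](=[CH2:4])[C:6](c1ccoc1)=[N+:2]=[N-:8]>>C[C:9]1=[C:6](c2ccoc2)[N:2]=[N:8][CH2:4]1`. The step drawn here, read from left to right, is a 1,5-electrocyclisation of a vinyldiazo compound to a 3H-pyrazole. The left side is an open chain molecule with two nitrogens in a row at one end, N2 with a formal plus charge and the terminal N8 with a formal minus charge. The right side is a neutral five-membered ring made of two adjacent nitrogens and three carbons. The two ends of the chain, N8 and C4, are the atoms that join. C4-N8 forms, the one new bond on the product side, and it closes the ring. Nothing that links two atoms on the left is gone outright on the right; the drawn changes elsewhere are changes of bond order. C4-C9 drops to a single bond. C9-C6 rises to a double bond. The carbon-nitrogen double bond at C6 is drawn as a single bond on the product side. C4 starts as an alkene end with two hydrogens and ends as the saturated ring carbon bound to N8. C6 starts as the diazo carbon and ends as an alkene carbon of the ring. Each reaction energy is the difference between the reactant and the product, each at its lowest located minimum: what the product side has, less what the reactant side has; the class is one in which one molecule becomes another; everything here is at B3LYP-D3(BJ)/def2-SVP in the gas phase, the geometries and harmonic frequencies too; free energies are for ideal gases at 298.15 K, each species at 1 atm. This step's reaction energy: -11.4 kcal/mol in electronic energy, -10.2 kcal/mol in free energy; the correction is +1.2 kcal/mol. The number of molecules stays the same, so translation and nearly all rotation carry over: the entropy term alone comes to +0.8 kcal/mol; the rest of the correction, +0.4 kcal/mol, is zero-point energy and thermal enthalpy. Over all 14,077 computed steps in which one molecule becomes another, whatever their class, none larger than 26 non-hydrogen atoms, the corrections have their median at 0.0 kcal/mol; -1.7 kcal/mol to +2.8 kcal/mol holds four in five; for any such step of a class not counted here the electronic reaction energy stands as the estimate; margin 2.8 kcal/mol. +1.8 kcal/mol is the median correction of 97 counted steps of this one class; four in five of them lie from +1.0 kcal/mol to +2.4 kcal/mol; this step's own correction lies inside that range. For a further step of the class: add 1.8 kcal/mol to its electronic reaction energy to obtain the one in free energy; margin 0.8 kcal/mol (how far that range reaches from its median); what the margin covers is the correction's spread, not the error of a reaction energy. Worked on this step, the rule by the count of molecules keeps -11.4 kcal/mol; computed: -10.2 kcal/mol; 1.2 kcal/mol apart, inside the count's margin of 2.8 kcal/mol. The class's rule yields -11.4 kcal/mol plus 1.8 kcal/mol, that is -9.6 kcal/mol, and leaves 0.6 kcal/mol to the computed -10.2 kcal/mol: inside the class's margin of 0.8 kcal/mol; the nearer estimate is the class's.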